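Bonds to make and break in `C/[CH:2]=[N:5]/O.N[CH2:7][NH2:4]>>[H]/[N:4]=[CH:7]\N.C[CH2:2][NH:5]O`: H7-C2 and H4-N5 form, C7-H7 and N4-H4 break. The bonds that change in this step: a carbon-hydrogen bond forms, a hydrogen-nitrogen bond forms, a carbon-hydrogen bond breaks, a hydrogen-nitrogen bond breaks, a carbon-nitrogen single bond becomes a double bond and a carbon-nitrogen double bond becomes a single bond; the members of its class, steps that start from two molecules, drawn from a public data set and recomputed here, share this pattern. For the class it counts which bonds change and which of them share an atom, nothing else in the molecules; no member has more than 9 non-hydrogen atoms.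

The first partner, `C/[CH:2]=[N:5]/O`, is acetaldehyde oxime: C2 bears a methyl group and one hydrogen and is double-bonded to N5, and N5 bears a hydroxyl group. The second partner, `N[CH2:7][NH2:4]`, is methanediamine: C7 bears two hydrogens, one of them H7, plus an amino group and the nitrogen N4, and N4 bears two hydrogens, one of them H4. Both hydrogens pass from the diamine to the oxime, H7 from C7 to C2 and H4 from N4 to N5. At the saddle point the reacting atoms C2, N5, H4, N4, C7 and H7 form a ring of six atoms. The diamine becomes formamidine, `[H]/[N:4]=[CH:7]\N`: C7-N4 rises to a double bond, C7 now bears one hydrogen and the amino group, and N4 bears one hydrogen. The oxime becomes the hydroxylamine `C[CH2:2][NH:5]O`: C2-N5 drops to a single bond, C2 now bears two hydrogens and the methyl group, and N5 bears the former H4, the hydroxyl group and the new ethyl group.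

Gas phase, electronic energies, barriers from the separated molecules; the geometries come from B3LYP-D3(BJ)/def2-SVP. From M06-2X/def2-TZVP to ωB97M-V/def2-TZVP this step's barrier goes from 40.4 kcal/mol to 41.3 kcal/mol: by +0.9 kcal/mol. Of its class 33 steps are computed alike: for them that move has a median of +0.9 kcal/mol, and eight of ten lie between -0.1 kcal/mol and +1.4 kcal/mol: this step lies inside that span. The class moves by +0.9 kcal/mol in the median, by less than its allowance; on a single step the median may help or not; what carries over to a next step computed alike is the barrier at M06-2X/def2-TZVP plus the class's median, with an allowance of 1.0 kcal/mol, as an estimate of the barrier at ωB97M-V/def2-TZVP: the sum lay that near in eight of ten or more of the steps counted. For this step the sum of 40.4 kcal/mol and the median is 41.3 kcal/mol; the barrier at ωB97M-V/def2-TZVP is 41.3 kcal/mol, 0.0 kcal/mol away, within the allowance; without the median the distance is 0.9 kcal/mol. This step is itself among the 33 steps counted.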